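`COC(=O)[N-:9]/[N+:5](C)=[N:4]/C.CC(=O)[C:1]#[CH:6]`

Four bonds concern you in this step, N4-C1, N9-C6, N4-N5 and C1-C6, and you can find their atoms in the labelled reaction: `COC(=O)[N-:9]/[N+:5](C)=[N:4]/C.CC(=O)[C:1]#[CH:6]>>COC(=O)[N:9]1[N:5](C)[N:4](C)[C:1](C(C)=O)=[CH:6]1`. As drawn, from left to right, this step is a 1,3-dipolar cycloaddition of an azimine to an alkyne.

Which of the four are new? N4-C1 forms, and N9-C6 forms: these two are the new bonds. What about the other two? N4-N5 drops to a single bond, and C1-C6 drops from a triple to a double bond. Nothing is cut apart here: in the product N4 is still joined to N5, and C1 is still joined to C6.

Now take the partners one at a time. What is `C/[N:4]=[N+:5](\C)[N-:9]C(=O)OC`? It is the azimine, a chain of three nitrogens: N9, N5 and N4. N5 stands in the middle, carries a methyl group and the formal positive charge, and is double-bonded to N4. N4, at one end of the chain, carries a methyl group too. N9, at the other end, carries the formal negative charge and a methoxycarbonyl group, attached through its carbonyl carbon.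

And `[CH:6]#[C:1]C(C)=O`? That is the alkyne, and you need two of its carbons. C1 carries an acetyl group, attached through its carbonyl carbon. C6 is the end of the alkyne and carries one hydrogen.

Where does each end of the chain go? N4, the end with the methyl group, joins C1, the carbon with the acetyl group. N9, the end with the methoxycarbonyl group, joins C6, the carbon with the hydrogen.

Now look at the product, `COC(=O)[N:9]1[CH:6]=[C:1](C(C)=O)[N:4](C)[N:5]1C`. It is a five-membered ring of three nitrogens and two carbons, and it carries no formal charges. Every group stays on the atom you met it on: methyl groups on N4 and N5, the methoxycarbonyl group on N9, the acetyl group on C1, the hydrogen on C6. The one double bond of the ring is C1-C6.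

How far a bond has come means the share that it has made of its change in Wiberg bond order between the path's two ends; energies are electronic, at B3LYP-D3(BJ)/def2-SVP, in the gas phase, counted from the complex of the two partners. 8.7 kcal/mol is the barrier, -52.1 kcal/mol the reaction energy. At the saddle point N4-C1 measures 2.67 Å (bond order 0.14) and N9-C6 measures 1.89 Å (bond order 0.45). 27%: so far, on the mean, the two forming bonds have come at the saddle point; over 158 steps of the class, computed alike, the median is 30%, and the middle eight tenths run from 28% to 32%: this step lies at the lower edge of that span, within a point of its end. Of these steps the half with a reaction energy of -51.5 kcal/mol or under has its saddle points at a median of 29%, the other half at 30%: within a point of each other: in this class the two halves do not part; this step is of the more downhill half. Three classes computed alike, in the order of their median reaction energies, each with that median and with the median of how far the bonds have come at its saddle points: this step's class, 158 steps: -51.5 kcal/mol, 30%; a 1,3-dipolar cycloaddition of an azide to an alkene, 434 steps: -21.0 kcal/mol, 35%; a Cope rearrangement, 509 steps: -2.0 kcal/mol, 49%. A next step of this step's class has 2 points to allow for around the class's median: eight of ten or more of its steps keep within that.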